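Notes on this one, groups before anything else: `ClC(Cl)(Cl)[C:5](=[NH:9])[O:6][CH2:2]/[CH:8]=[CH:3]/c1ccncc1>>ClC(Cl)(Cl)[C:5]([NH:9][C@@H:3](c1ccncc1)[CH:8]=[CH2:2])=[O:6]`. The reactant is an imidate: C5 carries a trichloromethyl group, a double bond to N9 and a single bond to O6, and N9 has one hydrogen. O6 sits on the methylene carbon C2. C2 is joined to C8, and C8 is double-bonded to C3, with that double bond drawn (E). C8 has one hydrogen. C3 is the far end of the allyl part: it has one hydrogen and a pyridine ring, attached through the ring carbon opposite the ring nitrogen.

The reacting atoms run as a chain of six, N9, C5, O6, C2, C8, C3, with N9 and C3 at its two ends. In the one step drawn, N9-C3 forms, which joins those two ends, and O6-C2 breaks. In the same step, C8-C3 drops to a single bond and C2-C8 rises to a double bond. On the other side of the chain, N9-C5 drops to a single bond and C5-O6 rises to a double bond. The product is an amide with a terminal alkene, and C3 is now a stereocentre bearing N9.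

For this reaction's class there is a card (the numbers of one class's reactions, counted together), made from 39 reactions that we computed ourselves; as drawn, each is a [3,3]-sigmatropic rearrangement of an allylic imidate to an amide (the Overman type); without exception they start from an allyl trifluoroacetimidate with an (E) aryl or hetaryl group, or a (Z) aryl or hetaryl group on the far end carbon of the allyl part, or an allyl trichloroacetimidate with an (E) aryl or hetaryl group on the far end carbon of the allyl part; of each the card counts the path that passes through a chair-shaped saddle point. All energies here are electronic, at ωB97M-V/def2-TZVP//B3LYP-D3(BJ)/def2-SVP in the gas phase, and a barrier is measured from the minimum at the reactant end of the path. The card's barriers have a median of 32.5 kcal/mol; eight of ten lie between 28.1 kcal/mol and 35.8 kcal/mol. The card's test on itself: each member is left out in turn and given the median of the others; the mean absolute error is 3.2 kcal/mol, and 10% of the estimates lie within two kcal/mol. Without this reaction in the count the card's median, its estimate, is 32.3 kcal/mol. Computed, this reaction's barrier comes to 35.7 kcal/mol. This barrier lies at the upper edge of the span in which eight of ten of the card's barriers lie, within 0.1 kcal/mol of that end. The estimate came out 3.4 kcal/mol too low, a miss about as large as the card's mean error of 3.2 kcal/mol. At the saddle point, N9-C3 measures 2.23 Å to 2.30 Å in eight of ten of the card's reactions, 2.26 Å by the card's estimate and 2.23 Å in the calculation; O6-C2 measures 2.05 Å to 2.11 Å in eight of ten of the card's reactions, 2.07 Å by the card's estimate and 2.03 Å in the calculation.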